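`C[C@@:3]1([CH:1]=O)[CH:9]=[CH:6][CH:8]=[C:7]1Cl>>C[C:3]1=[C:7](Cl)[CH:8]=[CH:6][C@H:9]1[CH:1]=O` and `C[C@:3]1([CH:1]=O)[CH:9]=[CH:6][CH:8]=[C:7]1c1ccc(Cl)cc1>>C[C:3]1=[C:7](c2ccc(Cl)cc2)[CH:8]=[CH:6][C@@H:9]1[CH:1]=O`.

The two reactions shown share their class: either one, taken from left to right as drawn, is a [1,5]-sigmatropic shift of an acyl group around a cyclopentadiene ring.

Note to self: the same in both is the five-membered carbon ring, C3, C9, C6, C8 and C7, with a methyl group on C3 and a formyl group whose carbon is C1. On the left-hand side, in the chloro member and the 4-chlorophenyl member alike, C3 is the saturated ring carbon and holds both the methyl and the formyl group, C9 carries a hydrogen, and the ring double bonds are C9-C6 and C8-C7. On the right-hand side, C9 is the saturated ring carbon, holding its hydrogen and the formyl group, and C3 has the methyl group. New bond: C1-C9 forms. Gone: C1-C3 breaks. In the ring, C3-C7 rises to a double bond and C6-C8 rises to a double bond, while C9-C6 drops to a single bond and C8-C7 drops to a single bond.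

The one changed group is the one on C7: a chlorine atom in the chloro member, a 4-chlorophenyl ring in the 4-chlorophenyl member. It stands on C7 on both sides. C7 is itself an atom whose bonds change, through C3-C7 and C8-C7, and it is next to C3, an end of the breaking C1-C3 bond. In the 4-chlorophenyl member, a phenyl carbon is what is bonded to C7, and the chlorine stands para to that carbon.

The structures of reactants and products were optimised once, at B3LYP-D3(BJ)/def2-SVP, and their harmonic frequencies come from that level too; what is compared throughout is the reaction energy at B3LYP-D3(BJ)/def2-SVP in the gas phase; two reaction energies within 1.0 kcal/mol of each other are too close to call; otherwise the more negative one is named as the lower; one definition serves both members: right-hand side less left-hand side, taken between the reactant and the product, each at its lowest located minimum; in the zero-point-corrected energy each molecule's electronic energy is raised by the zero-point energy of its harmonic vibrations. For the reaction energy in electronic energy the calculation returns -1.4 kcal/mol for the chloro member and 1.2 kcal/mol for the 4-chlorophenyl member; the chloro member's reaction energy is the lower of the two, by 2.6 kcal/mol. In the zero-point-corrected energy the reaction energy of the chloro member is -1.7 kcal/mol and that of the 4-chlorophenyl member 0.9 kcal/mol; the two differ by 2.6 kcal/mol, with the chloro member the lower. Run the 4-chlorophenyl member's reaction forwards and the chloro member's backwards, on paper: the energy of that exchange is the 4-chlorophenyl member's reaction energy less the chloro member's. As the kind of energy changes, the chloro member's reaction energy shifts by -0.3 kcal/mol, the 4-chlorophenyl member's by -0.3 kcal/mol: the difference stays at +2.6 kcal/mol, the same to the tenth. The count for this class covers 126 pairs built from 121 reactions: 0.1 kcal/mol is the median size of a difference's change, 0.2 kcal/mol that of a reaction energy's shift; in eight pairs out of ten the change is 0.2 kcal/mol or less; a lower member is named in electronic energy in 60 pairs; in the zero-point-corrected energy that member stays lower in 56, gives way in none, and the call is too close in 4; this pair is part of that count. If the pair is a new one of this class, estimate the difference in the zero-point-corrected energy by the one in electronic energy; eight times out of ten the two lie within 0.2 kcal/mol; the ranking is kept in 56 of 60 ranked pairs; the 0.1 kcal/mol of a difference compares with 0.2 kcal/mol for a reaction energy on its own: at least double; the accuracy of the harmonic treatment is not what these counts test. In this pair the difference is the same to the tenth at both settings, within the rule's 0.2 kcal/mol; in electronic energy as in the zero-point-corrected energy, the lower reaction energy belongs to the chloro member.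

How often such an estimate holds was counted on some computed cases of the class; for further cases it may hold less often.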